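Let us write the step on the board, `C=C/C=C/[c:3]1o[cH:7][cH:8][cH:6]1.FC[CH:5]=[O:2]>>C=C/C=C/[C@@:3]12O[C@@H:7]([CH:8]=[CH:6]1)[O:2][C@@H:5]2CF`, and go through its bonds. C3-C5 forms and C7-O2 forms. The drawing has no bond that breaks outright. C5-O2 drops to a single bond, C3-C6 drops to a single bond, and C8-C7 drops to a single bond. C6-C8 rises to a double bond.

As drawn, from left to right, this step is a hetero-Diels-Alder reaction of a diene with a heterodienophile.

Now we look at where the new bonds land. C3 is the ring carbon that carries the butadienyl chain. C7 is the other carbon bonded to the ring oxygen, and it carries a hydrogen. C5 is the carbonyl carbon with the fluoromethyl group, and O2 is its oxygen. In the drawn product the ring oxygen bridges C3 and C7.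

We have one saddle point to talk about. Its reacting atoms form a ring of six atoms, and the transition state is exo. That saddle point and the minima on both sides are optimised at B3LYP-D3(BJ)/def2-SVP, and every other level is a single point on those geometries. How high is the barrier at the geometry's own level, and what is the reaction energy? How far does each number differ at the other levels?

The level is B3LYP-D3(BJ)/def2-SVP in the gas phase, the energies are given in electronic energy and a barrier is counted from the separated molecules, unless something else is named. On these structures the calculation gives a barrier that comes to 23.8 kcal/mol in electronic energy above the separated molecules at B3LYP-D3(BJ)/def2-SVP in the gas phase. For the step from end to end we write down a reaction energy that comes to 8.0 kcal/mol in electronic energy between the separate, relaxed molecules of the two sides at B3LYP-D3(BJ)/def2-SVP in the gas phase.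

We take the levels with the same basis set next, one functional after another. What does PBE0-D3(BJ)/def2-SVP make of the same structures? Its single points yield a barrier that comes to 19.8 kcal/mol in electronic energy above the separated molecules at PBE0-D3(BJ)/def2-SVP//B3LYP-D3(BJ)/def2-SVP in the gas phase. Across the whole step they yield a reaction energy that comes to 0.4 kcal/mol in electronic energy between the separate, relaxed molecules of the two sides at PBE0-D3(BJ)/def2-SVP//B3LYP-D3(BJ)/def2-SVP in the gas phase. Put beside the geometry's own level, from B3LYP-D3(BJ)/def2-SVP to PBE0-D3(BJ)/def2-SVP//B3LYP-D3(BJ)/def2-SVP the barrier, counted from the separated molecules, falls by 4.0 kcal/mol; both barriers are in electronic energy in the gas phase.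

On to ωB97X-D/def2-SVP. Here the board gets a barrier that comes to 23.9 kcal/mol in electronic energy above the separated molecules at ωB97X-D/def2-SVP//B3LYP-D3(BJ)/def2-SVP in the gas phase. The two ends of the step are separated by a reaction energy that comes to 2.5 kcal/mol in electronic energy between the separate, relaxed molecules of the two sides at ωB97X-D/def2-SVP//B3LYP-D3(BJ)/def2-SVP in the gas phase. From B3LYP-D3(BJ)/def2-SVP to ωB97X-D/def2-SVP//B3LYP-D3(BJ)/def2-SVP the barrier, counted from the separated molecules, moves by 0.1 kcal/mol: the two values count as about the same; both barriers are in electronic energy in the gas phase.

The last level differs in functional and in basis set, and its single points come out with a barrier that comes to 25.1 kcal/mol in electronic energy above the separated molecules at M06-2X/def2-TZVP//B3LYP-D3(BJ)/def2-SVP in the gas phase. For the two ends of the step we note a reaction energy that comes to 4.5 kcal/mol in electronic energy between the separate, relaxed molecules of the two sides at M06-2X/def2-TZVP//B3LYP-D3(BJ)/def2-SVP in the gas phase. From B3LYP-D3(BJ)/def2-SVP to M06-2X/def2-TZVP//B3LYP-D3(BJ)/def2-SVP the barrier, counted from the separated molecules, rises by 1.3 kcal/mol; both barriers are in electronic energy in the gas phase.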